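In `C[C@@H:9](c1ccoc1)[OH:6].C1CC[C:2](=[O:4])C1>>C[C:9](c1ccoc1)=[O:6].C1CC[CH:2]([OH:4])C1`, two bonds have to be made, H9-C2 and H6-O4, and two have to be broken, H9-C9 and O6-H6. As drawn, from left to right, this step is an uncatalysed transfer of two hydrogens from an alcohol to a carbonyl group. What is the molecule on the left? It is the secondary alcohol `C[C@H:9]([OH:6])c1ccoc1`. C9 carries four different groups: a methyl group, a furan ring, O6 and H9. You can see that C9 is a stereocentre, drawn with a defined configuration, and that O6 carries H6. The furan ring has five ring atoms, one of them oxygen, and it is joined to C9 through a ring carbon that is not next to that oxygen. What is its partner? It is cyclopentanone, `[O:4]=[C:2]1CCCC1`, a ring of five carbons. C2 is the carbonyl carbon, O4 is its oxygen, and the two ring neighbours of C2 are methylene groups, with no hydrogen on C2 itself. Where does each hydrogen go? Follow the labels: H9 passes from C9 to C2, carbon to carbon, and H6 passes from O6 to O4, oxygen to oxygen. And the two carbon-oxygen bonds? C9-O6 rises to a double bond, and C2-O4 drops to a single bond. No ring opens or closes anywhere in the drawing. What is new on the right? In the ketone `C[C:9](=[O:6])c1ccoc1`, C9 is no longer a stereocentre and bears O6 as a carbonyl oxygen. In cyclopentanol, `[OH:4][CH:2]1CCCC1`, C2 now bears the former H9, and O4 now bears the former H6. The geometries come from B3LYP-D3(BJ)/def2-SVP; the barriers, electronic energies in the gas phase, count from the separated molecules. Between B3LYP-D3(BJ)/def2-SVP and B3LYP-D3(BJ)/def2-TZVP this step's barrier moves by +5.0 kcal/mol: from 18.5 kcal/mol to 23.5 kcal/mol. Its class, 51 steps computed alike, has a median of +5.4 kcal/mol for that change, with eight of ten from +4.7 kcal/mol to +6.1 kcal/mol: this step lies inside that span. In eight of ten or more of these steps the class's median, added to the barrier at B3LYP-D3(BJ)/def2-SVP, gave the barrier at B3LYP-D3(BJ)/def2-TZVP to within 0.7 kcal/mol: on a next step of the class computed alike allow for that much. For this step the sum is 23.9 kcal/mol and the barrier at B3LYP-D3(BJ)/def2-TZVP 23.5 kcal/mol: 0.4 kcal/mol apart, within the allowance; with nothing added the two barriers lie 5.0 kcal/mol apart; this step is one of the 51 steps counted.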